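What can I read off this step from its structures, and what barrier does it have?

Start with the groups on and next to the reacting atoms in the reaction as drawn: `Clc1ccccc1[C:6]#[N+:8][O-:4].O=C[C:3](Cl)=[CH2:7]>>O=C[C@@:3]1(Cl)[C:6](c2ccccc2Cl)=[N:8][O:4][CH2:7]1`. As drawn, from left to right, this step is a 1,3-dipolar cycloaddition of a nitrile oxide to an alkene.

The molecule `[O-:4][N+:8]#[C:6]c1ccccc1Cl` has a chain of three reacting atoms: C6 is triply bonded to N8, and N8 is singly bonded to O4. As drawn, N8 carries a positive formal charge and O4 a negative one. C6 bears a benzene ring, and that ring carries a chlorine atom on the carbon next to the one joined to C6.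

The molecule `[CH2:7]=[C:3](Cl)C=O` brings a double bond between C3 and C7. C3 carries a chlorine atom and an aldehyde group and has no hydrogen. C7 is a methylene end with two hydrogens. The aldehyde group and the chlorine atom on the benzene ring both stay as drawn through the step.

Now for the bonds. Two bonds form: C6-C3 joins one end of the three-atom chain to C3, and O4-C7 joins the other end to C7. The C3-C7 double bond drops to a single bond. C6-N8 goes from a triple bond as drawn to a double bond, and the formal charges on N8 and O4 are gone.

The product, `O=C[C@:3]1(Cl)[CH2:7][O:4][N:8]=[C:6]1c1ccccc1Cl`, contains a new five-membered ring made of C3, C6, N8, O4 and C7. C3 now bears four different groups and is drawn with one definite configuration, and C7 now bears O4.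

Electronic energies in the gas phase, barriers from the separated molecules; both levels on geometries from B3LYP-D3(BJ)/def2-SVP. 16.8 kcal/mol at B3LYP/def2-SVP, 6.1 kcal/mol at B3LYP-D3(BJ)/def2-SVP: this step's barrier moves by -10.7 kcal/mol between the two. Of its class 1,453 steps are computed alike: for them that move has a median of -7.7 kcal/mol, and eight of ten lie between -9.1 kcal/mol and -6.3 kcal/mol: this step lies under the lower end of that span. In eight of ten or more of these steps the class's median, added to the barrier at B3LYP/def2-SVP, gave the barrier at B3LYP-D3(BJ)/def2-SVP to within 1.4 kcal/mol: on a next step of the class computed alike allow for that much. Held against this step: the sum, 9.1 kcal/mol, lies 3.0 kcal/mol from the barrier at B3LYP-D3(BJ)/def2-SVP, 6.1 kcal/mol: outside the allowance.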